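Here is today's case: `O=[C:7]1[CH2:8][CH:2]=[C:9](c2cccc(Cl)c2)[CH2:5][O:3]1>>O=[C:7]=[O:3].Clc1cccc([C:9]([CH:2]=[CH2:8])=[CH2:5])c1`. Which bonds have to be made and broken? Two bonds break, C8-C7 and C5-O3, and the drawn structures show no new connection between atoms that were apart. The other changes are changes of order: C8-C2 rises to a double bond, C9-C5 rises to a double bond, O3-C7 rises to a double bond, and C2-C9 drops to a single bond.

Now look at the reactant, `O=[C:7]1[CH2:8][CH:2]=[C:9](c2cccc(Cl)c2)[CH2:5][O:3]1`, and walk round its ring. You pass C7, C8, C2, C9, C5 and O3, then return to C7: a six-membered ring. C7 is the carbonyl carbon, bonded to O3 inside the ring and to an unlabelled oxygen outside it, so the ring is a cyclic ester. C8 and C5 are methylene carbons. C2 carries one hydrogen, C9 carries a phenyl ring with chlorine meta to C9, and the one carbon-carbon double bond of the ester ring joins C2 and C9.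

Where do the two breaking bonds sit? Both end at the pair C7 and O3, and those two atoms are bonded to each other. Cut both bonds and that pair leaves the ring with the outer oxygen still on C7: one carbon, two oxygens, `O=C=O`, carbon dioxide. What remains? A chain of four carbons, C8, C2, C9 and C5, with a double bond at each end and the chlorophenyl group still on C9: `C=CC(=C)c1cccc(Cl)c1`, a diene.

Go back to the list of bonds and check it against the ring. All six bonds of the ester ring are on it: two break and four change order. The chlorophenyl group is on it nowhere. So you have one reactant, two products and one saddle point between them. What does it cost to reach that saddle point?

Energies are electronic, at B3LYP-D3(BJ)/def2-SVP; the barrier is counted from the minimum at the reactant end of the path; each number in a solvent rests on single points at the gas-phase geometries and is set against the gas phase; 0.5 kcal/mol or less counts as about the same. For this step the calculation arrives at a barrier of 41.2 kcal/mol in the gas phase. With the conductor-like model, acetonitrile lowers the barrier by 1.6 kcal/mol; toluene lowers it by 0.8 kcal/mol. With SMD, acetonitrile lowers the barrier by 1.2 kcal/mol; toluene lowers it by 0.3 kcal/mol: the second counts as about the same as in the gas phase. Which of the two continuum models is used, the conductor-like one or SMD, moves the barrier by no more than 0.5 kcal/mol for either solvent. By charge is meant the IAO charge. The labelled atoms are, as drawn, the ring atoms C7, C8, C2, C9, C5 and O3: C8-C7 and C5-O3 break, C8-C2, C9-C5 and O3-C7 each rise to a double bond, and C2-C9 drops to a single bond. At the transition state the labelled atoms bear about as much charge, signs aside, as at the reactant end of the path. Of every 100 steps computed alike whose labelled atoms bear about as much charge, signs aside, at the transition state, acetonitrile in the conductor-like model lowers the barrier in 51, leaves it about the same in 33 and raises it in 16: this step is one of the 51 with the lower barrier; in SMD acetonitrile lowers this step's barrier.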